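`Fc1ccccc1[C:4]#[N+:8][S-:7].CC(=O)O[CH:5]=[CH2:6]>>CC(=O)O[C@H:5]1[C:4](c2ccccc2F)=[N:8][S:7][CH2:6]1`

`COC(=O)C[C:4]#[N+:8][S-:7].CC(=O)O[CH:5]=[CH2:6]>>COC(=O)C[C:4]1=[N:8][S:7][CH2:6][C@H:5]1OC(C)=O`

The two reactions shown share their class: either one, taken from left to right as drawn, is a 1,3-dipolar cycloaddition of a nitrile sulfide to an alkene.

Same in both: the alkene is vinyl acetate, with the acetate oxygen on C5 and C6 as the bare methylene end, and the other partner has the chain C4, N8, S7, drawn with a triple bond C4-N8, a formal plus on N8 and a formal minus on S7. Left-hand side of each reaction: those two separate molecules. Right-hand side: one molecule, with a five-membered ring of C4, N8, S7, C6 and C5. For both reactions, C4-C5 forms and S7-C6 forms, and these two new bonds close the ring. C5-C6 drops to a single bond. C4-N8 goes from triple to double, and the formal charges on N8 and S7 are gone. C5 is drawn as a stereocentre on the right-hand side.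

The one changed group is the one on C4: a 2-fluorophenyl ring in the 2-fluorophenyl member, a (methoxycarbonyl)methyl group in the (methoxycarbonyl)methyl member. On both sides it sits directly on C4, an atom whose bonds change; on the right-hand side C4 is a ring atom, bonded to N8 and C5. In the 2-fluorophenyl member the fluorine stands further off, on the ring carbon next to the one attached to C4. In the (methoxycarbonyl)methyl member a methylene joins C4 to the ester group, which also stands further off.

The reaction energies compared come from the single level B3LYP-D3(BJ)/def2-SVP, for the gas phase; which member has the lower, that is the more negative, reaction energy is said only for differences above 1.0 kcal/mol; the four numbers rest on the structures optimised at B3LYP-D3(BJ)/def2-SVP, on which the harmonic frequencies are computed at the same level; either member's reaction energy is a difference between the separate, relaxed molecules of the two sides: right-hand side less left-hand side; free energy is meant at 298.15 K, with each molecule as an ideal gas at 1 atm; where two molecules become one, the free motion of two is traded for vibration in one, and the entropy so lost puts the reaction energy in free energy above the electronic one. The 2-fluorophenyl member has a reaction energy of -43.8 kcal/mol in electronic energy, the (methoxycarbonyl)methyl member one of -48.4 kcal/mol; the (methoxycarbonyl)methyl member's reaction energy is the lower of the two, by 4.6 kcal/mol. Taken in free energy, the reaction energy is -26.1 kcal/mol in the 2-fluorophenyl member's case and -28.5 kcal/mol in the (methoxycarbonyl)methyl member's; the difference comes to 2.4 kcal/mol, and the lower value belongs to the (methoxycarbonyl)methyl member. The difference, the (methoxycarbonyl)methyl member's reaction energy less the 2-fluorophenyl member's, is what a formal exchange would cost or give: the (methoxycarbonyl)methyl member's reaction forwards together with the 2-fluorophenyl member's backwards. On going from electronic energy to free energy the reaction energy of the 2-fluorophenyl member shifts by +17.7 kcal/mol, the one of the (methoxycarbonyl)methyl member by +19.9 kcal/mol; with its sign, the difference is -4.6 kcal/mol before and -2.4 kcal/mol after the change, 2.2 kcal/mol apart. Within the class (1,131 counted pairs from 621 reactions), the median shift of a reaction energy is 17.4 kcal/mol in size, the median change of a difference 0.7 kcal/mol; eight in ten differences change by 1.4 kcal/mol or less; ranking is possible in electronic energy for 879 pairs: in free energy the ranking comes out the same in 802, opposite in none, too close to call in 77; this pair is part of that count. Given a further pair from this class, no correction is applied: the difference in electronic energy is taken over in free energy, and eight times out of ten that misses by 1.4 kcal/mol or less; of the 879 ranked pairs the ranking survives in 802; single reaction energies are shifted at least twice as much, 17.4 kcal/mol against 0.7 kcal/mol in the median; whether the harmonic treatment is right in itself, these counts do not say. For this pair the rule is off by 2.2 kcal/mol, a miss outside the 1.4 kcal/mol that covers eight pairs in ten; and the (methoxycarbonyl)methyl member keeps the lower reaction energy from electronic energy to free energy.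

How often such an estimate holds was counted on some computed cases of the class; for further cases it may hold less often.

On the same geometries the more reliable ωB97M-V/def2-TZVP gives electronic reaction energies of -52.0 kcal/mol for the 2-fluorophenyl member and -55.0 kcal/mol for the (methoxycarbonyl)methyl member. In free energy, by the same corrections as above, they become -34.3 kcal/mol for the 2-fluorophenyl member and -35.1 kcal/mol for the (methoxycarbonyl)methyl member, so there the two reaction energies are too close to rank.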